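The bonds at stake can be read from `Clc1cccc([N:5]=[N+:7]=[N-:9])c1.C[C:2](C)=[CH2:6]>>C[C:2]1(C)[N:9]=[N:7][N:5](c2cccc(Cl)c2)[CH2:6]1`: N5-C6 and N9-C2 form, N5-N7 drops to a single bond, C6-C2 drops to a single bond, and no connection between two atoms breaks. As drawn, from left to right, this step is a 1,3-dipolar cycloaddition of an azide to an alkene. One molecule, `[N-:9]=[N+:7]=[N:5]c1cccc(Cl)c1`, is an aryl azide: a chain of three nitrogen atoms, N5, N7 and N9, attached through N5 to a benzene ring. The chain is drawn with a double bond from N5 to N7 and another from N7 to N9, with a positive formal charge on N7 and a negative formal charge on the terminal atom N9, while N5 carries no formal charge. The benzene ring has one further substituent, a chlorine atom, on the carbon meta to the one that bears N5. The other molecule, `[CH2:6]=[C:2](C)C`, is an alkene with its double bond between C2 and C6. C2 carries two methyl groups and no hydrogen; C6 is a methylene end with two hydrogens. As drawn, N5, the nitrogen that bears the aryl group, is joined to the methylene end C6, and the terminal atom N9 is joined to C2, the carbon with the two methyl groups. N7 gains no new partner. Neither the chlorine atom nor the methyl groups take part in a bond that changes. What is new in `C[C:2]1(C)[CH2:6][N:5](c2cccc(Cl)c2)[N:7]=[N:9]1` is a five-membered ring of N5, N7, N9, C2 and C6, in which N5 bears the aryl group, C2 bears N9 and the two methyl groups, and the formal charges on N7 and N9 are gone. Electronic energies in the gas phase, barriers from the separated molecules; both levels on geometries from B3LYP-D3(BJ)/def2-SVP. This step's barrier is 23.7 kcal/mol at M06-2X/def2-TZVP and 21.2 kcal/mol at ωB97M-V/def2-TZVP: it moves by -2.5 kcal/mol. The class's own record, 443 steps computed alike: a median move of -2.4 kcal/mol, eight of ten from -2.7 kcal/mol to -1.9 kcal/mol: this step lies inside that span. For a next step of this class computed alike: add the class's median to the barrier at M06-2X/def2-TZVP and allow for 0.5 kcal/mol: so near the sum came to the barrier at ωB97M-V/def2-TZVP in eight of ten or more of these steps. Tried on this step: 21.3 kcal/mol expected, 21.2 kcal/mol found at ωB97M-V/def2-TZVP: off by 0.1 kcal/mol, inside the allowance.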